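The reaction as drawn is `C(/[CH:7]=[CH:3]/C(=O)c1ccccc1)=C\C=C\C=C\c1ccc[nH]1.C1[CH:9]=[CH:1][CH:4]=[CH:8]1>>O=C(c1ccccc1)[C@H:3]1[C@H:7](/C=C/C=C/C=C/c2ccc[nH]2)[C@H:8]2[CH:4]=[CH:1][C@@H:9]1C2`. On the left, the substrate bears a benzoyl group on C3, and C3 is doubly bonded to C7. From C7 a chain of alternating double and single bonds runs out to a pyrrole ring. The cyclopentadiene is a five-membered ring with double bonds at C8-C4 and C1-C9, and one methylene group joins C8 to C9. On the right, C7-C8 and C3-C9 form. C3-C7, C8-C4 and C1-C9 each drop to a single bond, and C4-C1 becomes a double bond. The methylene group now bridges C8 and C9, C3 keeps the benzoyl group, and C7 keeps the chain with its pyrrole ring.

In kind, the step is a Diels-Alder reaction.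

The forecaster was given the drawings, the changing bonds, the method and what was asked, but no number. The forecaster reasoned that the benzoyl carbonyl would activate the alkene by lowering its acceptor orbital. It thought this activation would be substantially offset. The forecaster argued that the long chain ending in the pyrrole would push density toward the carbonyl and make a weaker electrophile than a simple enone. Addition should also cost the conjugation between C3-C7 and the rest of the chain, and it should cost the phenyl ketone part of its delocalization. The substituent on C7 was thought to hinder that carbon further. A barrier above that of a simple vinyl ketone was therefore expected. The forecaster expected the large flat polyene and aryl surfaces to bind cyclopentadiene well, and it reasoned that losing part of this binding at the saddle point would add to the barrier.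

The forecaster reasoned that the carbonyl would make C7 the electrophilic site. C8 should therefore bond to C7 ahead of the other pair, with enolate-like character left on C3 and the carbonyl. The forecaster judged that the polyene on C7 would moderate this preference, since it would stabilize developing density there and add resistance. C7-C8 was thus expected to be the shorter of the two at the transition state, and the difference between the two bonds should be moderate.

Both energies and geometries stem from OrbMol v2, a neural network potential. The potential approximates ωB97M-V/def2-TZVPD. A small network taught on similar steps at the potential's target DFT level corrected both geometries and energies. Gas-phase electronic energy is meant, counted from the partners' complex.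

The step requires a 19.5 kcal/mol barrier. The blind forecast of 19.0 kcal/mol for the barrier lay 0.5 kcal/mol too low. For the step as a whole, the calculation returns a -18.0 kcal/mol reaction energy between the path's two minima. The start is one located arrangement of the partners, in one conformer, which need not be the lowest.

The geometry comes next. GFN2-xTB gave charges and Wiberg bond orders. The two forming bonds appear as C7-C8 with a bond order of 0.35 in the transition structure and C3-C9 with a bond order of 0.28. The alkene of the substrate contributes C3-C7 with a bond order of 1.38. Within the ring of the cyclopentadiene stand C8-C4 with a bond order of 1.44, C4-C1 with a bond order of 1.40 and C1-C9 with a bond order of 1.47.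

The two new bonds appear in the product as C7-C8 measuring 1.57 Å in the path's last minimum and C3-C9 measuring 1.57 Å at the product end of the path. The optimised transition state has C7-C8 of length 2.12 Å. The guess of 2.15 Å for C7-C8 ended up 0.03 Å too long. The second new bond appears as C3-C9 measuring 2.27 Å in the transition state. The forecast of 2.33 Å for C3-C9 ended up 0.06 Å too long. The carbonyl group on the alkene lies under the diene (endo), and the other approach is not told here.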